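`[CH2:8]=[O+:5][O-:6].C1CC1[CH:2]=[CH2:9]>>C1CC1[C@H:2]1[O:6][O:5][CH2:8][CH2:9]1`

`[CH2:8]=[O+:5][O-:6].CSc1ccc([CH:2]=[CH2:9])cc1>>CSc1ccc([C@@H:2]2[O:6][O:5][CH2:8][CH2:9]2)cc1`

Taken from left to right as drawn, each of the two reactions is a 1,3-dipolar cycloaddition of a carbonyl oxide to an alkene.

The single change between the two structures is the group on C2: the cyclopropyl member carries a cyclopropyl group there, the 4-(methylthio)phenyl member a 4-(methylthio)phenyl group. On the left-hand side of each reaction stand two molecules. One is the carbonyl oxide, whose methylene carbon C8 is doubly bonded to the positively charged O5, and O5 is joined to the negatively charged O6. The other is an alkene, whose C2 is doubly bonded to the terminal methylene carbon C9. On the right-hand side of each reaction stands one molecule with a saturated five-membered ring that holds two neighbouring oxygen atoms. This ring runs through C2, O6, O5, C8 and C9. Two bonds form: C8-C9 and O6-C2. C8-O5 drops to a single bond, C9-C2 drops to a single bond, and the formal charges on O5 and O6 are gone. In both members the changed group is bonded directly to C2, an atom whose bonds change: on the left-hand side C2 is an alkene carbon, on the right-hand side a ring carbon bonded to O6 and C9. In the 4-(methylthio)phenyl member the methylthio group stands further off, para to the benzene ring carbon bonded to C2.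

The structures of reactants and products were optimised once, at B3LYP-D3(BJ)/def2-SVP, and their harmonic frequencies come from that level too; the reaction energies compared come from the single level B3LYP-D3(BJ)/def2-SVP, for the gas phase; which member has the lower, that is the more negative, reaction energy is said only for differences above 1.0 kcal/mol; one definition serves both members: right-hand side less left-hand side, taken between the separate, relaxed molecules of the two sides; in the free energies the temperature is 298.15 K and each molecule is an ideal gas at 1 atm; a product that is one molecule has less free motion than the two reactants had, and only the free energy counts that loss of entropy.

For the reaction energy in electronic energy the calculation returns -69.2 kcal/mol for the cyclopropyl member and -65.5 kcal/mol for the 4-(methylthio)phenyl member: a difference of 3.7 kcal/mol, and the cyclopropyl member lies lower.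

In free energy the cyclopropyl member shows a reaction energy of -50.9 kcal/mol, the 4-(methylthio)phenyl member one of -48.0 kcal/mol: the cyclopropyl member is lower in reaction energy by 2.9 kcal/mol.

The difference, the 4-(methylthio)phenyl member's reaction energy less the cyclopropyl member's, is what a formal exchange would cost or give: the 4-(methylthio)phenyl member's reaction forwards together with the cyclopropyl member's backwards.

The step from electronic energy to free energy changes the reaction energy of the cyclopropyl member by +18.3 kcal/mol and that of the 4-(methylthio)phenyl member by +17.5 kcal/mol; the difference between the two changes by 0.8 kcal/mol, from +3.7 kcal/mol to +2.9 kcal/mol.

Within the class (196 counted pairs from 175 reactions), one reaction energy shifts by 17.9 kcal/mol and a pair's difference by 0.4 kcal/mol (median sizes); in eight pairs out of ten the difference changes by 0.8 kcal/mol at most; a lower member is named in electronic energy in 136 pairs; in free energy that member stays lower in 121, gives way in none, and the call is too close in 15; this pair was itself counted for the class.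

Given a further pair from this class, take the difference as it stands in electronic energy and use that value in free energy: eight pairs out of ten stay within 0.8 kcal/mol; of the 136 ranked pairs the ranking survives in 121; a difference changes by 0.4 kcal/mol in the median, a reaction energy on its own shifts by 17.9 kcal/mol: at least twice as much; whether the harmonic treatment is right in itself, these counts do not say.

In this pair the difference changes by 0.8 kcal/mol, within the rule's 0.8 kcal/mol; the ranking is the same both times: the cyclopropyl member lies lower in electronic energy and in free energy.

How often such an estimate holds was counted on some computed cases of the class; for further cases it may hold less often.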